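The forecaster thought of the four-membered ring before anything else. Let us put what it saw on the board: `CC(C)(C)O[C:7]1=[CH:1][C:3](=O)[C@@H:2]1C#N>>CC(C)(C)O/[C:7]([CH:1]=[C:3]=O)=[CH:2]/C#N`. We walk round that ring slowly. C7 bears the tert-butoxy group through its oxygen and is drawn doubly bound to C1, which carries one hydrogen. C1 is joined to C3, the carbonyl carbon. C3 is joined to C2, which carries one hydrogen and the cyano group, and C2 closes the ring at C7, so four carbons make up the ring. On the right of the arrow the ring is gone. C3 stands doubly bound to C1 and to its oxygen, and C7 is doubly bound to C2. Reading across the arrow, C3-C2 breaks, C3-C1 rises to a double bond, C7-C2 rises to a double bond and C1-C7 drops to a single bond.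

As drawn, from left to right, this step is an electrocyclic ring opening of a cyclobutenone to a vinylketene.

Let us walk through what the forecaster made of this. The forecaster reasoned that the step should be accessible on moderate heating but costly. The forecaster argued that the sigma bond would have to be largely stretched before the new pi system could form. The forecaster reasoned that the tert-butoxy group on C7 would stabilise the developing electron deficiency and lower the barrier somewhat. The forecaster thought that the cyano group on C2 could accept some of the migrating electron density. The forecaster assumed that the carbonyl at C3 would weaken the breaking bond. The forecaster concluded that the barrier would sit a little below that of a plain cyclobutenone. The forecaster pictured the transition state roughly midway along the path, with C3-C2 stretched and the ring still bent. The forecaster judged that transition state central.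

Now we clear a corner of the board and turn to the calculation. We start with the energies, and one convention comes ahead of them: barriers are counted from the minimum at the reactant end of the path; unless something else is named they are given in enthalpy, in the gas phase, at ωB97M-V/def2-TZVP//B3LYP-D3(BJ)/def2-SVP. For the step on the board the calculation gives a barrier in enthalpy above the minimum at the reactant end of the path at ωB97M-V/def2-TZVP//B3LYP-D3(BJ)/def2-SVP in the gas phase that comes to 21.3 kcal/mol. The blind forecast of 26.0 kcal/mol for the barrier in enthalpy above the minimum at the reactant end of the path at ωB97M-V/def2-TZVP//B3LYP-D3(BJ)/def2-SVP in the gas phase was 4.7 kcal/mol too high. Across the whole step we then have a reaction energy of 1.4 kcal/mol in enthalpy between the minima at the two ends of the path at ωB97M-V/def2-TZVP//B3LYP-D3(BJ)/def2-SVP in the gas phase. The path runs in one stage.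

Next we look at the bond that breaks. The optimised structures give a C3-C2 distance of 1.61 Å at the reactant end of the path and a C3-C2 distance of 2.20 Å at the transition state. The forecast of 2.10 Å for C3-C2 was 0.10 Å too short, which counts as a hit.

For the remaining questions we need one more convention: the bond orders are of Wiberg's kind, in the IAO basis and the charges are IAO charges, at B3LYP-D3(BJ)/def2-SVP. We write up the charges, with 0.38 e on C3 at the reactant end of the path and 0.44 e on C3 at the transition state. Beside them stand -0.21 e on C2 at the reactant end of the path and -0.33 e on C2 at the transition state. Then we go through the four bonds in turn. The breaking bond comes in with a C3-C2 bond order of 0.34, next to a C3-C1 bond order of 1.35. The remaining pair shows a C7-C2 bond order of 1.17 and a C1-C7 bond order of 1.32. C3-C2 has made 63% of its change in bond order. As to the position of the saddle point on the path, the blind forecast that the transition state would be central does not hold: the transition state is late.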